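Which bonds are new and which are gone in the step `[BH3-:9][NH3+:7].COC(OC)/[CH:6]=[N:1]/C>>[BH2:9][NH2:7].COC(OC)[CH2:6][NH:1]C`?

On the imine `C/[N:1]=[CH:6]/C(OC)OC`, N1 carries a methyl group and is doubly bonded to C6, and C6 carries one hydrogen and a carbon bearing two methoxy groups. The oxygens of those groups are bonded to no reacting atom. In the amine borane `[BH3-:9][NH3+:7]`, B9 carries three hydrogens, H9 among them, and N7 carries three, H7 among them, with a formal negative charge on B9 and a formal positive charge on N7. As drawn, from left to right, this step is a transfer of two hydrogens from an amine borane to an imine. Two molecules stand on the product side. One is `[BH2:9][NH2:7]`, in which B9 and N7 each carry two hydrogens and neither atom carries a formal charge. The other is the amine `C[NH:1][CH2:6]C(OC)OC`, in which N1 carries the methyl group, C6 and the former H7, and C6 carries two hydrogens, the former H9 among them, and the carbon with the two methoxy groups. Two bonds are new: H7-N1 and H9-C6. Two bonds are gone: H7-N7 and B9-H9. C6-N1 drops to a single bond. The two atoms that give up a hydrogen are bonded to each other, as are the two atoms that take one up.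

The comparison is of electronic energies in the gas phase; both levels are run on one set of geometries, from B3LYP-D3(BJ)/def2-SVP; each reaction energy is taken between the separate, relaxed molecules of the two sides. This step's reaction energy reads -32.6 kcal/mol at M06-2X/def2-TZVP and -31.0 kcal/mol at ωB97M-V/def2-TZVP; that is a shift of +1.6 kcal/mol. Among the 127 steps counted for this class, the shift has its median at +1.2 kcal/mol; +0.8 kcal/mol to +1.6 kcal/mol holds eight of ten; this step, one of those counted, lies at the upper end of that span. For a further step of this class, the class's rule gives that step's reaction energy at ωB97M-V/def2-TZVP as the one at M06-2X/def2-TZVP plus 1.2 kcal/mol, give or take 0.4 kcal/mol, as far as that span reaches from the median; that margin is on the change of level alone. For this step the rule yields -32.6 kcal/mol plus 1.2 kcal/mol, that is -31.4 kcal/mol; the calculation at ωB97M-V/def2-TZVP has -31.0 kcal/mol; the difference, 0.4 kcal/mol, is inside the margin.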